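`[CH2:5]=[S+:3][O-:1].O=C(c1ccco1)[CH:4]=[CH2:6]`

Right, class, start with the ring of five reacting atoms at the saddle point: O1, S3, C5, C6 and C4. Here is the reaction that these atoms belong to: `[CH2:5]=[S+:3][O-:1].O=C(c1ccco1)[CH:4]=[CH2:6]>>O=C(c1ccco1)[C@H:4]1[O:1][S:3][CH2:5][CH2:6]1`.

What can you read off the drawing? In the left-hand molecule, C5 has a double bond to S3, and S3 is bonded to O1, with a positive formal charge on S3 and a negative one on O1. Its partner has a double bond between C6 and C4, and C4 carries the carbonyl group with the furan ring on it. Which bonds have to change? Two bonds form, C5-C6 and O1-C4, and they close a five-membered ring in the product. C5-S3 drops to a single bond, and C6-C4 drops to a single bond. What kind of step is this? The step drawn here, read from left to right, is a 1,3-dipolar cycloaddition of a sulfine (a thiocarbonyl oxide) to an alkene.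

Where does the saddle point come from? It and the minima on both sides were optimised at B3LYP-D3(BJ)/def2-SVP, and every other level here is a single point on those geometries. The saddle point is endo, with the carbonyl group on C4 s-trans to the reacting C6-C4 double bond. Two questions are open. How high is the barrier at each level? And how far apart do the levels put it for this one saddle point?

What follows is electronic energy at B3LYP-D3(BJ)/def2-SVP in the gas phase wherever nothing else is named, with each barrier counted from the separated molecules. Take the shifts before the barriers, one level at a time. Going from B3LYP-D3(BJ)/def2-SVP to ωB97M-V/def2-TZVP//B3LYP-D3(BJ)/def2-SVP, in electronic energy in the gas phase, raises the barrier, counted from the separated molecules, by 11.7 kcal/mol. And the next level? Going from B3LYP-D3(BJ)/def2-SVP to ωB97X-D/6-311+G(d,p)//B3LYP-D3(BJ)/def2-SVP, in electronic energy in the gas phase, raises the barrier, counted from the separated molecules, by 8.4 kcal/mol.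

Now for the barriers themselves, in the same order, with the geometry's own level in front. On the geometries optimised at B3LYP-D3(BJ)/def2-SVP, the saddle point's and those of the minima on both sides, the barrier in electronic energy above the separated molecules in the gas phase comes to 8.0 kcal/mol at B3LYP-D3(BJ)/def2-SVP, 19.7 kcal/mol at ωB97M-V/def2-TZVP and 16.3 kcal/mol at ωB97X-D/6-311+G(d,p).

What about the two ends of the reaction? Compare the relaxed molecules on each side of the drawing. Starting again from the geometry's own level, the calculation has a reaction energy of -45.0 kcal/mol in electronic energy between the separate, relaxed molecules of the two sides at B3LYP-D3(BJ)/def2-SVP in the gas phase. Next in line stands a reaction energy of -35.4 kcal/mol in electronic energy between the separate, relaxed molecules of the two sides at ωB97M-V/def2-TZVP//B3LYP-D3(BJ)/def2-SVP in the gas phase. The last entry is a reaction energy of -43.4 kcal/mol in electronic energy between the separate, relaxed molecules of the two sides at ωB97X-D/6-311+G(d,p)//B3LYP-D3(BJ)/def2-SVP in the gas phase.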